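How do the bonds change when an enamine and formamide combine, and how high is the barrier of that step?

The ring in which the bonds change holds four reacting atoms at the saddle point, and the reaction as drawn carries their labels: `C[C:7](C)=[CH:6]N.N[CH:9]=[O:1]>>C[C:7]1(C)[CH:9](N)[O:1][CH:6]1N`. Sorted by what happens to the bonds, this step stands with steps that start from two molecules, from a public data set, recomputed at one level, in which likewise a carbon-carbon bond forms, a carbon-oxygen bond forms, a carbon-carbon double bond becomes a single bond and a carbon-oxygen double bond becomes a single bond. Of a structure only the changing bonds, and which of them have an atom in common, decide on membership; 10 non-hydrogen atoms is the largest member's size.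

Take the two molecules one at a time. The first, `C[C:7](C)=[CH:6]N`, is an enamine: C7 bears two methyl groups and is doubly bonded to C6, and C6 bears an amino group and one hydrogen. The second, `N[CH:9]=[O:1]`, is formamide: C9 bears an amino group and one hydrogen and is doubly bonded to O1. Each molecule has one double bond between reacting atoms, and these two double bonds hold all four of them. C7 of the enamine bonds to the carbonyl carbon C9, and the new bond C7-C9 forms. The amino-bearing carbon C6 bonds to the formamide oxygen, and the new bond C6-O1 forms. C7-C6 drops to a single bond, and C9-O1 drops to a single bond. The product, `C[C:7]1(C)[CH:9](N)[O:1][CH:6]1N`, is an oxetane: a new ring of three carbons and one oxygen, in which C7 bears two methyl groups between C6 and C9, and O1 links C9 and C6, each of which bears an amino group and one hydrogen.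

B3LYP-D3(BJ)/def2-SVP, gas phase, for energies, geometries and harmonic frequencies alike; in this class two molecules meet at the saddle point, and both barriers count from the separated molecules. The zero-point energy is the vibrational energy left at absolute zero; the saddle point's share less the starting point's is added to the electronic barrier. +1.7 kcal/mol: that is the correction of this step, whose barrier is 40.0 kcal/mol in electronic energy and 41.7 kcal/mol with zero-point energy. The class is counted over 181 steps: their median correction is +1.0 kcal/mol, and four in five of them fall between +0.1 kcal/mol and +2.0 kcal/mol; the step told here lies inside that range. To estimate a further step of this class, add 1.0 kcal/mol to its electronic barrier and expect to be within 1.0 kcal/mol, as for at least four in five counted steps. For this step the sum is 41.0 kcal/mol, the computed barrier 41.7 kcal/mol: a gap of 0.7 kcal/mol, inside the margin.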